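`[Ni:1]([CH2:5][CH2:3]c1cc(F)c(cc1OC(C)C)N1C(C(OC1=O)=C(C)C)=O)(<-[C:4]1N(C=CN1c1c(cccc1C)C)c1c(C)cccc1C)[Cl:6]`

Both sides of the step keep the same aryl ring on C3, with its fluorine, its isopropoxy group and its five-membered oxazolidinedione ring, and C5-C3 stays bonded throughout. The step runs as follows: `[Ni:1]([CH2:5][CH2:3]c1cc(F)c(cc1OC(C)C)N1C(C(OC1=O)=C(C)C)=O)(<-[C:4]1N(C=CN1c1c(cccc1C)C)c1c(C)cccc1C)[Cl:6]>>[NiH:1]<-1(<-[CH:3](c2c(OC(C)C)cc(c(c2)F)N2C(OC(=C(C)C)C2=O)=O)=[CH2:5]1)(<-[C:4]1N(C=CN1c1c(C)cccc1C)c1c(C)cccc1C)[Cl:6]`

What happens here is the loss of a beta hydrogen from a nickel alkyl to the metal. The ligands on Ni1 at the start include a dixylyl imidazolylidene carbene and chloride. Structures and energies were obtained with the neural network potential OrbMol v2. As drawn, Ni1-H3 forms, and C3-H3 breaks; C3 joins Ni1 as part of the bound alkene. The drawing leaves it out, but at the start H3 and C3 are already held by Ni1, an agostic contact.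

The forecaster saw the structures, the type of step, the method and a remark on the start, but no number. It read the outset as already well along the path, the open site on the nickel being filled by the C3-H3 bond, with no rotation or ligand loss needed, and it looked for a small barrier, well under that of an alkyl without such contact. It reasoned that the strongly donating carbene weakened the Ni1-C5 bond opposite it, that turning this bond into a weaker alkene hold eased the mutual strain, and that H3 sat comfortably opposite chloride, a weak donor. The aryl ring on C3 made the departing hydrogen benzylic and conjugated the forming alkene, which it took to weaken C3-H3 and help the finish. Against this it set the lack of room at C3 and the poorer, less symmetric hold of a styrene-like alkene, while it gave the ortho alkoxy group at most slight extra contact, the remote fluorine and oxazolidinedione ring little weight, and the xylyl flanks a further small squeeze. It judged that the loss of the existing contact with the metal and of a strong carbon-hydrogen bond, paid back by a nickel hydride and the alkene hold, made the step slightly uphill. It placed the top late, only a little above the finish, with Ni1-H3 already almost fully formed there.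

The complex was taken as a singlet throughout. At the outset C3-H3 measures 1.23 Å, and at the outset Ni1-C3 stands at 2.12 Å. At the outset Ni1-C5 is 1.88 Å, at the top 2.00 Å; C5-C3 is 1.48 Å at the outset, 1.39 Å at the top and 1.36 Å at the finish. Ni1-H3 goes from 1.61 Å at the outset to 1.45 Å at the top and to 1.44 Å at the finish. For Ni1-H3 in the transition state the guess came to 1.49 Å, 0.04 Å too long. The saddle-point length of C3-H3 is left out, as the method fixes it less well. At the outset Ni1-C4 is 1.96 Å, at the top 1.91 Å, at the finish 1.87 Å; at the outset Ni1-Cl6 is 2.18 Å, at the top 2.23 Å, at the finish 2.26 Å. At the top the angle C4-Ni1-H3 comes to 86°; it is 90° at the outset and 79° at the finish. At the start C5 stands across Ni1 from C4, at the end the former H3 from Cl6, and no rearranged form was calculated.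

OrbMol v2 was fitted to ωB97M-V/def2-TZVPD; a small network taught at this level on like steps corrected its electronic energies. Electronic energies contain no zero-point energy, while a hydrogen moves in this step. Barriers are counted from the starting form, in gas-phase electronic energy. The slide of H3 onto Ni1 costs a 2.6 kcal/mol barrier. A single starting conformer stands behind the barrier. On the barrier the forecaster said 6.0 kcal/mol, which is 3.4 kcal/mol too high. The end lies 1.0 kcal/mol above the start. For the end minus the start the forecast stood at 3.5 kcal/mol, 2.5 kcal/mol too high. In one direction, forward or back, the barrier lies near the method's error. With zero-point energy the reverse barrier lies under one kcal/mol. The other steps of the cycle were not computed.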